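The case turns on a single molecule, `CS[C:8](=[S:7])[O:2][C@H:3](C(F)(F)F)[CH2:9][N+](=O)[O-]`, and the groups around its reacting atoms can be read straight from the drawing. C3 bears a trifluoromethyl group, a hydrogen and the oxygen O2. Its neighbour C9 is a methylene carbon that bears the nitro group and two hydrogens, one of them named H9. O2 links C3 to C8, and C8 carries the thiocarbonyl sulfur S7 and a second sulfur with a methyl group on it.

The step as drawn is `CS[C:8](=[S:7])[O:2][C@H:3](C(F)(F)F)[CH2:9][N+](=O)[O-]>>CS[C:8]([SH:7])=[O:2].O=[N+]([O-])/[CH:9]=[CH:3]/C(F)(F)F`. H9-S7 forms, H9-C9 breaks and C3-O2 breaks. In the drawn product, O2-C8 rises to a double bond, C8-S7 drops to a single bond and C9-C3 rises to a double bond. At the transition state of either path the reacting atoms H9, C9, C3, O2, C8 and S7 form a ring of six atoms.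

The fork lies in the geometry of the new double bond between C9 and C3. Both paths change the same bonds, and they go by the name of the alkene that each one gives. The E-alkene path ends at `O=[N+]([O-])/C=C/C(F)(F)F` and the Z-alkene path at `O=[N+]([O-])/C=C\C(F)(F)F`, each beside `CSC(=O)S`. The nitro group and the trifluoromethyl group stand on opposite sides of the double bond in the first alkene and on the same side in the second.

The forecaster reasoned that the two reacting carbons would be nearly eclipsed in the cyclic transition state. It reasoned that the two groups would then stay well separated on the E-alkene path and would be forced close on the Z-alkene path. The forecaster argued that this closeness would bring repulsion between the fluorine atoms and the nitro oxygens, and that the penalty would be present already at the transition state. The forecaster assumed that the electronic picture would be otherwise alike on both paths. The forecaster expected that the E-alkene path would have the lower barrier, and it guessed a definite size for the gap from this one interaction.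

Energies are given in electronic energy at ωB97M-V/def2-TZVP//B3LYP-D3(BJ)/def2-SVP in the gas phase and a barrier is counted from the reactant at its lowest located minimum, unless something else is named. On the order of the two barriers, the blind forecast that the E-alkene path would have the lower barrier holds: the barrier in electronic energy above the reactant at its lowest located minimum at ωB97M-V/def2-TZVP//B3LYP-D3(BJ)/def2-SVP in the gas phase on the Z-alkene path, 47.4 kcal/mol, is higher than that on the E-alkene path, 41.9 kcal/mol. The blind forecast of 3.0 kcal/mol for the gap by which the E-alkene path would lie below the other, both barriers taken in electronic energy above the reactant at its lowest located minimum at ωB97M-V/def2-TZVP//B3LYP-D3(BJ)/def2-SVP in the gas phase, came out 2.5 kcal/mol too small.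

The barrier in electronic energy above the reactant at its lowest located minimum at ωB97M-V/def2-TZVP//B3LYP-D3(BJ)/def2-SVP in the gas phase of the Z-alkene path lies 5.5 kcal/mol above that of the E-alkene path. Put side by side in the calculation, the E-alkene path is favoured over the Z-alkene path, of the paths computed.

The two transition states are the next thing to examine, and bond orders are Wiberg bond orders in the IAO basis, at B3LYP-D3(BJ)/def2-SVP. The E-alkene saddle point has 1.57 Å for H9-S7 and 1.45 Å for H9-C9 and 1.82 Å for C3-O2 at the E-alkene transition state. The Z-alkene saddle point has 1.55 Å for H9-S7 and 1.49 Å for H9-C9 and 1.80 Å for C3-O2 at the Z-alkene transition state. Taking the carbon-hydrogen distance on its own, H9-C9 at the E-alkene transition state, 1.45 Å, is shorter than that bond at the Z-alkene transition state, 1.49 Å. For the other distances and for overall progress, the two paths are about the same in the H9-S7 distance, the C3-O2 distance, the mean share of their change in bond order that the three forming and breaking bonds have made and the synchronicity, all at the transition state.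

On position along the reaction path, the transition state is central in both paths. The hydrogen in transit can be followed through its two bonds: at the E-alkene transition state, H9-C9 and H9-S7 are about equally far along, and at the Z-alkene transition state, H9-C9 and H9-S7 are about equally far along. At the Z-alkene transition state, C3-O2 is less advanced than H9-C9.

Turning to the two product sides, the reaction energy in electronic energy between the separate, relaxed molecules of the two sides at ωB97M-V/def2-TZVP//B3LYP-D3(BJ)/def2-SVP in the gas phase on the E-alkene path, 12.7 kcal/mol, is lower than that on the Z-alkene path, 18.7 kcal/mol. For the barriers once more, the barrier in electronic energy above the reactant at its lowest located minimum at B3LYP-D3(BJ)/def2-SVP in the gas phase on the E-alkene path, 37.3 kcal/mol, is lower than that on the Z-alkene path, 42.2 kcal/mol.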